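`COC(=O)c1cc[c:5]([C:3](=[O:4])[N-:8][O:7][C:1](C)=O)cc1`

Start with what sits around the reacting atoms. The nitrogen N8 carries the negative charge and has two neighbours: the carbonyl carbon C3 on one side and the oxygen O7 on the other. O7 in turn is tied to the acetyl carbon C1. C3 keeps its oxygen O4 and is joined to the ring carbon C5 of a benzene ring, and the ring carbon opposite C5 carries a methyl ester group.

The whole change as drawn is `COC(=O)c1cc[c:5]([C:3](=[O:4])[N-:8][O:7][C:1](C)=O)cc1>>COC(=O)c1cc[c:5]([N:8]=[C:3]=[O:4])cc1.C[C:1](=O)[O-:7]`.

The step drawn here, read from left to right, is a Lossen rearrangement of an O-acyl hydroxamate anion to an isocyanate and a carboxylate ion.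

Reading the two sides against each other, C5-N8 forms, while C5-C3 and N8-O7 break. C3-N8 rises to a double bond. The ring ends up on nitrogen, C3 stands between N8 and O4, and O7 leaves with C1 as acetate.

How high should such a step be? The forecaster reasoned that the nitrogen-oxygen bond was weak and that acetate was an excellent leaving group. The forecaster pictured the ring sliding onto nitrogen while that bond stretched, all in one motion. The ester on the ring was expected to make the ring migrate somewhat more reluctantly; the anionic nitrogen and the leaving group were expected to push the other way.

For the whole step, the forecaster argued that a weak nitrogen-oxygen bond and a carbon-carbon single bond would be traded for the strong double bonds of an isocyanate. It reasoned that a delocalized carboxylate would carry the charge much better than an amide nitrogen. The products were expected to lie clearly below the reactant.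

To put a figure on the climb, what follows is electronic energy at ωB97M-V/def2-TZVP on geometries from B3LYP-D3(BJ)/ma-def2-SVP (with p functions on hydrogen) in a conductor-like polarizable continuum model of water wherever nothing else is named, with each barrier counted from the reactant at its lowest located minimum; the geometries were optimised in that medium too. The saddle point lies at a barrier of 31.7 kcal/mol in electronic energy above the reactant at its lowest located minimum at ωB97M-V/def2-TZVP//B3LYP-D3(BJ)/ma-def2-SVP (with p functions on hydrogen) in a conductor-like polarizable continuum model of water. The blind forecast of 20.0 kcal/mol for the barrier in electronic energy above the reactant at its lowest located minimum at ωB97M-V/def2-TZVP//B3LYP-D3(BJ)/ma-def2-SVP (with p functions on hydrogen) in a conductor-like polarizable continuum model of water was 11.7 kcal/mol too low.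

That figure has a starting point behind it, and the path has another: the minimum at its reactant end. Counted from there, the climb comes to a barrier of 31.7 kcal/mol in electronic energy above the minimum at the reactant end of the path at ωB97M-V/def2-TZVP//B3LYP-D3(BJ)/ma-def2-SVP (with p functions on hydrogen) in a conductor-like polarizable continuum model of water.

The next question for anyone using such a figure is how much it depends on the method, with the structures left alone. On the geometries optimised at B3LYP-D3(BJ)/ma-def2-SVP (with p functions on hydrogen), the saddle point's and those of the minima on both sides, the barrier in electronic energy above the reactant at its lowest located minimum in a conductor-like polarizable continuum model of water comes to 28.0 kcal/mol at B3LYP-D3(BJ)/ma-def2-SVP (with p functions on hydrogen), 33.2 kcal/mol at M06-2X/def2-TZVP, 30.5 kcal/mol at ωB97X-D/def2-TZVP and 31.7 kcal/mol at ωB97M-V/def2-TZVP.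

Where the step ends comes last. The path shows a reaction energy of -29.1 kcal/mol in electronic energy between the minima at the two ends of the path at ωB97M-V/def2-TZVP//B3LYP-D3(BJ)/ma-def2-SVP (with p functions on hydrogen) in a conductor-like polarizable continuum model of water. The calculation also has a reaction energy of -33.8 kcal/mol in electronic energy between the minima at the two ends of the path at B3LYP-D3(BJ)/ma-def2-SVP (with p functions on hydrogen) in a conductor-like polarizable continuum model of water. The step comes with a reaction energy of -25.8 kcal/mol in electronic energy between the separate, relaxed molecules of the two sides at ωB97M-V/def2-TZVP//B3LYP-D3(BJ)/ma-def2-SVP (with p functions on hydrogen) in a conductor-like polarizable continuum model of water. The blind forecast of -30.0 kcal/mol for the reaction energy in electronic energy between the separate, relaxed molecules of the two sides at ωB97M-V/def2-TZVP//B3LYP-D3(BJ)/ma-def2-SVP (with p functions on hydrogen) in a conductor-like polarizable continuum model of water was 4.2 kcal/mol too low.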